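In `FC(F)(F)[C:2]1=[C:7](C(F)(F)F)[C@:1]2(C3CC3)O[C@H:4]1[CH:6]=[CH:3]2>>FC(F)(F)[c:2]1[c:7](C(F)(F)F)[c:1](C2CC2)o[cH:4]1.[CH:3]#[CH:6]`, a trifluoromethyl group stands on each of C2 and C7, a cyclopropyl group stands on C1, and C4, C3 and C6 each carry one hydrogen atom. As drawn, from left to right, this step is a retro-Diels-Alder loss of an alkyne from a 7-oxanorbornadiene to a furan.

The reactant is a bicycle with two bridgehead carbons, C1 and C4. Starting from C1, one bridge runs through the oxygen atom to C4, one runs through C7 and C2 to C4, and one runs through C3 and C6 to C4. The oxygen atom, C1, C7, C2 and C4 make up one five-membered ring. The oxygen atom, C1, C3, C6 and C4 make up a second five-membered ring. The two carbon bridges and the bridgeheads make up a six-membered ring.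

The two bridgeheads differ as drawn. C1 holds the cyclopropyl group, the oxygen atom, C3 and C7, and it has no hydrogen atom. C4 holds a hydrogen atom, the oxygen atom, C2 and C6. The trifluoromethyl group on C7 therefore stands next to the cyclopropyl-bearing bridgehead, and the trifluoromethyl group on C2 stands next to the bridgehead that carries hydrogen.

Two bonds break: C1-C3 and C4-C6. Each joins a bridgehead to the bridge that carries only hydrogen atoms, so one of the two breaking bonds starts at the cyclopropyl-bearing carbon and the other at the hydrogen-bearing carbon. With both gone, C3 and C6 leave as acetylene, and C6-C3 rises to a triple bond. In the ring that stays behind, C1-C7 rises to a double bond, C2-C4 rises to a double bond, and C7-C2 drops to a single bond.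

The oxygen atom keeps its bonds to C1 and C4, and each group stays on its carbon. In the furan, the oxygen atom is flanked by C1 with its cyclopropyl group and by C4 with its hydrogen atom, while C7 and C2 keep their trifluoromethyl groups. One molecule gives two: this furan and acetylene.

At B3LYP-D3(BJ)/def2-SVP in the gas phase: electronic energies, counted from the minimum at the reactant end of the path; a bond's progress is the share made of its change in Wiberg bond order between the path's two ends. 35.4 kcal/mol up to the saddle point, +7.8 kcal/mol from end to end of the path. The saddle point in numbers: C1-C3 2.17 Å (bond order 0.37) and C4-C6 2.09 Å (bond order 0.42). On the mean the two breaking bonds have come 59% of their way at the saddle point; the 181 steps of its class computed alike show a median of 60%, eight of ten between 59% and 63%: this step lies at the lower edge of that span, within a point of its end. These steps split at their median reaction energy, +11.1 kcal/mol: the less uphill half has its saddle points at a median of 60%, the other half at 61%: within a point of each other: in this class the two halves do not part; this step is of the less uphill half. Three classes computed alike, in the order of their median reaction energies, each with that median and with the median of how far the bonds have come at its saddle points: 153 steps of the kind a 1,3-dipolar cycloaddition of an azide to an alkyne: -66.5 kcal/mol, 22%; 90 steps of the kind a [3,3]-sigmatropic rearrangement of an allylic imidate to an amide (the Overman type): -19.1 kcal/mol, 45%; this step's own class, 181 steps: +11.1 kcal/mol, 60%. On a next step of this step's class allow for 3 points to either side of the class's median: eight of ten or more of its steps lie within that.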